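`Fc1c(F)c(F)c(/[CH:7]=[S+:3]/[O-:5])c(F)c1F.C[C:6]#[C:8]Br>>C[C:6]1=[C:8](Br)[O:5][S:3][C@H:7]1c1c(F)c(F)c(F)c(F)c1F`

`CC(C)/[CH:7]=[S+:3]/[O-:5].C[C:6]#[C:8]Br>>CC(C)[C@@H:7]1[S:3][O:5][C:8](Br)=[C:6]1C`

One class holds both reactions shown: taken from left to right as drawn, either one is a 1,3-dipolar cycloaddition of a sulfine (a thiocarbonyl oxide) to an alkyne.

One group is all that separates the two structures: the pentafluorophenyl member carries a pentafluorophenyl group on C7, and the isopropyl member carries an isopropyl group there. As a bench chemist, I read the two left-hand sides as the same job with a different substituent. Each left-hand side holds two molecules. One is the sulfine, with a double bond C7-S3, oxygen O5 on S3, a formal plus on S3 and a formal minus on O5. The other is the bromoalkyne, with a triple bond C6-C8, a methyl group on C6 and bromine on C8. Each right-hand side holds one molecule, a ring of five atoms, running C7, S3, O5, C8, C6 and back to C7. The ring has two bonds that the left-hand side lacks: C7-C6 and O5-C8. C7-S3 drops to a single bond, and C6-C8 drops to a double bond. No connection between two atoms is gone altogether, and the formal charges on S3 and O5 are absent on the right. The changed group sits directly on C7, an atom whose bonds change, on both sides. On the left, C7 is the sulfine carbon, bearing the group and one hydrogen. On the right, it is a ring carbon bonded to S3, C6, one hydrogen and the group. The group joins C7 through one carbon: in the pentafluorophenyl group, a carbon of the six-membered ring, whose other five carbons hold the fluorines; in the isopropyl group, the carbon that holds two methyl groups.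

Two reaction energies within 1.0 kcal/mol of each other are too close to call; otherwise the more negative one is named as the lower; a reaction energy is, for both members, the difference between the separate, relaxed molecules of the two sides, left-hand side subtracted from right-hand side; the reaction energies compared are electronic ones, for the gas phase; the structures of reactants and products were optimised once, at B3LYP-D3(BJ)/def2-SVP, and both levels use them.

At B3LYP-D3(BJ)/def2-SVP, -63.5 kcal/mol is computed as the reaction energy of the pentafluorophenyl member, -67.7 kcal/mol as that of the isopropyl member: the isopropyl member is lower in reaction energy by 4.2 kcal/mol.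

The reaction energies at ωB97M-V/def2-TZVP are -54.9 kcal/mol (the pentafluorophenyl member) and -55.9 kcal/mol (the isopropyl member): a difference of 1.0 kcal/mol, too close to call.

On paper, the isopropyl member's reaction forwards and the pentafluorophenyl member's backwards add up to an exchange, whose energy is the isopropyl member's reaction energy less the pentafluorophenyl member's.

On going from B3LYP-D3(BJ)/def2-SVP to ωB97M-V/def2-TZVP the reaction energy of the pentafluorophenyl member shifts by +8.6 kcal/mol, the one of the isopropyl member by +11.8 kcal/mol; that takes the difference from -4.2 kcal/mol to -1.0 kcal/mol: a change of 3.2 kcal/mol.

From 461 reactions of this class 566 pairs were formed and counted: signs aside, the median is 11.6 kcal/mol for a reaction energy's shift and 0.6 kcal/mol for a difference's change, and 1.8 kcal/mol bounds the change in eight pairs out of ten; a lower member is named at B3LYP-D3(BJ)/def2-SVP in 435 pairs; at ωB97M-V/def2-TZVP that member stays lower in 374, gives way in none, and the call is too close in 61; this pair was itself counted.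

In the case of one more pair from this class, no correction is applied: the difference at B3LYP-D3(BJ)/def2-SVP is taken over at ωB97M-V/def2-TZVP, and eight times out of ten that misses by 1.8 kcal/mol or less; the ranking is kept in 374 of 435 ranked pairs; for a single reaction energy the median shift is 11.6 kcal/mol, two times the difference's 0.6 kcal/mol or more; the accuracy of either level is not what these counts test.

Held against that rule, this pair's difference changes by 3.2 kcal/mol, outside the rule's 1.8 kcal/mol; at B3LYP-D3(BJ)/def2-SVP the lower reaction energy belongs to the isopropyl member; at ωB97M-V/def2-TZVP the call is too close.

How often such an estimate holds was counted on some computed cases of the class; for further cases it may hold less often.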